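Let us begin with what both paths share, and that is the starting pair: the sulfine `CC(C)/[CH:5]=[S+:1]/[O-:4]` and the alkyne `N#CC[C:8]#[CH:2]`. On the sulfine, C5 carries the isopropyl group and a hydrogen and is double-bonded to S1, and S1 is bonded to O4; as drawn, S1 has a formal positive charge and O4 a formal negative one. On the alkyne, C2 is the terminal carbon with its hydrogen, and C8 holds the cyanomethyl group. Whichever way these two meet, C5 and O4 are the sulfine atoms that take up new bonds, and C2 and C8 are their alkyne partners. Two bonds form, and a five-membered ring results that holds S1, O4, C5, C2 and C8.

The fork is a matter of which alkyne carbon goes to which end of the sulfine. One way joins C5 to C2 and O4 to C8: `CC(C)/[CH:5]=[S+:1]/[O-:4].N#CC[C:8]#[CH:2]>>CC(C)[C@@H:5]1[S:1][O:4][C:8](CC#N)=[CH:2]1`. The substituted carbon at oxygen path: this sulfine has two forms, and this step starts from the one with the larger group on carbon across from the oxygen; its barrier and reaction energy count from that form alone. The other way joins C5 to C8 and O4 to C2: `CC(C)/[CH:5]=[S+:1]/[O-:4].N#CC[C:8]#[CH:2]>>CC(C)[C@H:5]1[S:1][O:4][CH:2]=[C:8]1CC#N`. The substituted carbon at carbon path: this sulfine has two forms, and this step starts from the one with the larger group on carbon across from the oxygen; its barrier and reaction energy count from that form alone. We write the two rings as `CC(C)[C@H:5]1[CH:2]=[C:8](CC#N)[O:4][S:1]1` and `CC(C)[C@H:5]1[S:1][O:4][CH:2]=[C:8]1CC#N`. In each of them C8 and C2 are joined by a double bond and C5 and S1 by a single bond; what differs is whether C8, with its cyanomethyl group, is bonded to O4 or to C5.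

Three things are open for us. How far have the new bonds come at each transition state? How high is each barrier? And what sets the two transition states apart?

For the terms we use from here on, bond orders are Wiberg bond orders in the IAO basis and charges are IAO charges, at B3LYP-D3(BJ)/def2-SVP. Take the new bonds of the oxygen-to-C8 way in turn: C5-C2 has made 35% of its change in bond order at the transition state of the substituted carbon at oxygen path, and O4-C8 has made 24% of its change in bond order. Now the other way: C5-C8 has made 32% of its change in bond order at the transition state of the substituted carbon at carbon path, and O4-C2 has made 31% of its change in bond order. C5-C8 and O4-C2 are about equally far along at the transition state of the substituted carbon at carbon path. Looking at both saddle points on the board, the transition state is early in both paths.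

Now for the heights. For the energies, unless something else is named, an energy here is an electronic energy at ωB97M-V/def2-TZVP on geometries from B3LYP-D3(BJ)/def2-SVP in the gas phase and a barrier is counted from the separated molecules. In the calculation, from the substituted carbon at oxygen path to the substituted carbon at carbon path the barrier in electronic energy above the separated molecules at ωB97M-V/def2-TZVP//B3LYP-D3(BJ)/def2-SVP in the gas phase goes up by 2.7 kcal/mol, from 18.4 kcal/mol to 21.1 kcal/mol. The substituted carbon at oxygen path is favoured over the substituted carbon at carbon path, of the paths computed. Beside this we write one more pair of barriers: the barrier in electronic energy above the separated molecules at B3LYP-D3(BJ)/def2-SVP in the gas phase on the substituted carbon at oxygen path, 7.9 kcal/mol, is lower than that on the substituted carbon at carbon path, 10.3 kcal/mol. And for the ring products, the reaction energy in electronic energy between the separate, relaxed molecules of the two sides at ωB97M-V/def2-TZVP//B3LYP-D3(BJ)/def2-SVP in the gas phase on the substituted carbon at oxygen path, -57.5 kcal/mol, is lower than that on the substituted carbon at carbon path, -55.4 kcal/mol.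

Let us go back to the transition states themselves, atom by atom, starting at the sulfine carbon. The charge on C5 at the transition state of the substituted carbon at oxygen path, -0.26 e, and that at the transition state of the substituted carbon at carbon path, -0.28 e, are about the same. At the alkyne carbons we find -0.24 e on C2 at the transition state of the substituted carbon at oxygen path and 0.05 e on C8. Turning to the other path, we find -0.11 e on C8 at the transition state of the substituted carbon at carbon path and -0.10 e on C2. That leaves the oxygen: the charge on O4 at the transition state of the substituted carbon at carbon path, -0.68 e, is more positive than that at the transition state of the substituted carbon at oxygen path, -0.73 e. Does the charge on O4 at the transition state go along with the barrier here? In this pair the lower barrier in electronic energy above the separated molecules at ωB97M-V/def2-TZVP//B3LYP-D3(BJ)/def2-SVP in the gas phase goes with the more negative charge on O4 at the transition state.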